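The question is which number is the barrier of the step `CO[C:9](=O)[C@@:2]1(C)[CH:5]=[CH:6][C:8]([N+](=O)[O-])=[CH:3]1>>CO[C:9](=O)[C@H:3]1[C:2](C)=[CH:5][CH:6]=[C:8]1[N+](=O)[O-]`, given that one saddle point can be quoted in several ways.

The bond C9-C3 has to form and the bond C9-C2 has to break. C9 is the carbonyl carbon of the ester group. In the reactant it is bonded to C2, the ring carbon that also bears the methyl group; in the product it is bonded to C3, which carries a hydrogen there. The nitro group stays on C8 on both sides. Reactant and product each contain a five-membered carbon ring with two double bonds in it, and these double bonds change places: C2-C5 rises to a double bond, C8-C6 rises to a double bond, C3-C8 drops to a single bond and C6-C5 drops to a single bond.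

As drawn, from left to right, this step is a [1,5]-sigmatropic shift of an acyl group around a cyclopentadiene ring.

Three things are open. How high is the saddle point above the reactant? How does that figure move from one kind of energy to the next? From which point is it counted?

Read every energy as electronic energy at ωB97M-V/def2-TZVP on geometries from B3LYP-D3(BJ)/def2-SVP in the gas phase unless the sentence names something else, and every barrier as measured from the reactant at its lowest located minimum. On that footing the calculation gives the step a barrier of 28.0 kcal/mol above the reactant at its lowest located minimum, in electronic energy at ωB97M-V/def2-TZVP//B3LYP-D3(BJ)/def2-SVP in the gas phase.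

Now the kinds of energy, one by one, starting from this bare electronic figure. Zero-point energy is the vibrational energy that a molecule retains even in its lowest vibrational state. With this term the step has a barrier of 26.8 kcal/mol above the reactant at its lowest located minimum, in electronic energy with zero-point energy at ωB97M-V/def2-TZVP//B3LYP-D3(BJ)/def2-SVP in the gas phase. Going from electronic energy to electronic energy with zero-point energy at B3LYP-D3(BJ)/def2-SVP in the gas phase lowers the barrier, counted from the reactant at its lowest located minimum, by 1.2 kcal/mol.

Enthalpy comes next, with a barrier of 26.7 kcal/mol above the reactant at its lowest located minimum, in enthalpy at ωB97M-V/def2-TZVP//B3LYP-D3(BJ)/def2-SVP in the gas phase. Going from electronic energy to enthalpy at B3LYP-D3(BJ)/def2-SVP in the gas phase lowers the barrier, counted from the reactant at its lowest located minimum, by 1.3 kcal/mol.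

Free energy is the next kind, and here the step has a barrier of 27.5 kcal/mol above the reactant at its lowest located minimum, in free energy (harmonic, 1 atm) at ωB97M-V/def2-TZVP//B3LYP-D3(BJ)/def2-SVP in the gas phase. Going from electronic energy to free energy (harmonic, 1 atm) at B3LYP-D3(BJ)/def2-SVP in the gas phase moves the barrier, counted from the reactant at its lowest located minimum, by 0.5 kcal/mol, which counts as about the same. The treatment of low modes gives a barrier of 27.0 kcal/mol above the reactant at its lowest located minimum, in free energy (low modes after Grimme, 1 atm) at ωB97M-V/def2-TZVP//B3LYP-D3(BJ)/def2-SVP in the gas phase.

The standard state is the last term to change. The harmonic treatment then comes to a barrier of 27.5 kcal/mol above the reactant at its lowest located minimum, in free energy (harmonic, 1 M) at ωB97M-V/def2-TZVP//B3LYP-D3(BJ)/def2-SVP in the gas phase. Going from electronic energy to free energy (harmonic, 1 M) at B3LYP-D3(BJ)/def2-SVP in the gas phase moves the barrier, counted from the reactant at its lowest located minimum, by 0.5 kcal/mol, which counts as about the same. The low-mode treatment comes to a barrier of 27.0 kcal/mol above the reactant at its lowest located minimum, in free energy (low modes after Grimme, 1 M) at ωB97M-V/def2-TZVP//B3LYP-D3(BJ)/def2-SVP in the gas phase.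

From where is the barrier counted? This step starts from one molecule. The minimum at the reactant end of the path is a starting point of its own, and from it the calculation reaches a barrier of 28.0 kcal/mol above the minimum at the reactant end of the path, in electronic energy at ωB97M-V/def2-TZVP//B3LYP-D3(BJ)/def2-SVP in the gas phase.

Where does the step lead? The step has a -4.7 kcal/mol reaction energy between the minima at the two ends of the path, in electronic energy at ωB97M-V/def2-TZVP//B3LYP-D3(BJ)/def2-SVP in the gas phase. The same path shows a -6.2 kcal/mol reaction energy between the minima at the two ends of the path, in electronic energy at B3LYP-D3(BJ)/def2-SVP in the gas phase.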